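`O=[N+]([O-])c1ccc([C@H:1]2[CH:8]=[CH:2][S:4]2)cc1`

Among the bonds to be made and broken here, S4-C1, S4-C2, C8-C1 and C2-C8 are labelled in the reaction `O=[N+]([O-])c1ccc([C@H:1]2[CH:8]=[CH:2][S:4]2)cc1>>O=[N+]([O-])c1ccc(/[CH:1]=[CH:8]/[CH:2]=[S:4])cc1`. As drawn, from left to right, this step is a four-electron ring opening of a 2H-thiete. The reactant is a four-membered ring of C1, C8, C2 and S4, with sulfur as its one heteroatom. C1 is the saturated ring carbon: it is bonded to S4 and to C8, carries one hydrogen and a para-nitrophenyl group, and is a stereocentre as drawn. C8 and C2 each carry one hydrogen and are joined by the ring's double bond, C2-C8. S4 carries no substituent and is singly bonded to C1 and to C2. In the step, S4-C1 breaks, and the ring opens at that bond to give an open chain running from C1 through C8 and C2 to S4. C8-C1 rises to a double bond, drawn with the aryl group and C2 trans across it. C2-C8 drops to a single bond. S4-C2 rises to a double bond, which makes S4 the terminal sulfur of a thioaldehyde group, bonded to C2 alone. C1 is now an alkene carbon and no longer a stereocentre. In this class one molecule passes through the saddle point; level, geometries and harmonic frequencies: B3LYP-D3(BJ)/def2-SVP; an ideal gas, 298.15 K, 1 atm; barriers count from the reactant at its lowest located minimum. Zero-point energy, thermal enthalpy and entropy all change on the way up; the first two changes, and minus the temperature times the third, make the electronic barrier a free energy of activation. A correction of -0.7 kcal/mol leads from this step's barrier of 16.3 kcal/mol in electronic energy to 15.6 kcal/mol in free energy. With 106 of the class's steps counted the median correction is -1.2 kcal/mol; four in five range from -1.9 kcal/mol to -0.5 kcal/mol; the step told here lies inside that range. On a further step of the class take 1.2 kcal/mol off the electronic barrier and keep a margin of 0.7 kcal/mol: that held in at least four of five counted steps. What the median correction gives here, 15.1 kcal/mol, misses the computed 15.6 kcal/mol by 0.5 kcal/mol: inside the margin. B3LYP-D3(BJ)/def2-SVP puts this step's electronic barrier too low: on the same geometries ωB97M-V/def2-TZVP gives 24.0 kcal/mol.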